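Let us put the drawn structures on the board: `C1=CC2[C@H]([C@@H](OCC=2)O[C@@H]2O[C@H](CO)[C@@H](O)[C@@H]([C@H]2O)O)[C@@]1(C)[OH:6].[n+:4]1([C:7](C(C)C)=O)ccc(cc1)N1CCCC1.[C:2](=O)(C(C)C)[O-:5]>>[C@H]1([C@@H](CO)O[C@H]([C@@H]([C@H]1O)O)O[C@H]1[C@@H]2[C@@](C)([O:6][C:7](=O)C(C)C)C=CC2=CCO1)O.CC(C)[C:2]([OH:5])=O.c1(N2CCCC2)cc[n:4]cc1`. On the left we have three partners. The substrate carries the hydroxyl group O6-H6 on a ring carbon that also bears a methyl group. In the isobutyryl pyrrolidinopyridinium, the carbonyl carbon C7 sits on the ring nitrogen N4, which bears the positive formal charge, and a pyrrolidine ring stands on the ring carbon opposite N4. The isobutyrate bears the negative formal charge on O5. So the left side holds a cation, an anion and a neutral alcohol, while the right side holds three neutral molecules. Reading across, O6-C7 forms, H6-O5 forms, C7-N4 breaks and O6-H6 breaks.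

The drawing shows an acyl transfer from an acyl pyridinium ion to an alcohol, with a carboxylate taking the proton.

Now we take up a forecast made from this drawing alone. The forecaster was shown the drawings, the bonds that change, the method and what was asked, but no number. The forecaster reasoned that an alkoxide-like oxygen at O6 would drive addition to C7. It expected the proton to have moved a good distance toward O5 at the saddle, so O6-H6 should be clearly stretched. The forecaster pictured a transition state that would resemble a tetrahedral adduct. It reasoned that the pyridine would leave readily once that adduct formed, so C7-N4 should be stretched too. For the height of the step, the forecaster expected the approach of a tertiary carbinol to a carbonyl carbon bearing a branched isopropyl group to raise the barrier. It expected the loss of the ion-pair contact to raise the barrier as well. It expected the strongly basic carboxylate in the gas phase and the highly activated acyl group to lower it. The forecaster judged that these influences would balance at a single figure.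

Now we go to the calculation. The geometries and energies come from OrbMol v2, a neural network potential. The potential was trained to match ωB97M-V/def2-TZVPD. The electronic energies were corrected by a small network taught on like steps at the potential's target DFT level. Counting starts at the path's first minimum, with gas-phase electronic energy; in that minimum the molecules form a single complex.

We write the height of the step on the board: the calculation gives a 6.6 kcal/mol barrier. The blind guess of 15.0 kcal/mol for the barrier was 8.4 kcal/mol too high. Beside it goes the balance of the whole step, a reaction energy that comes to -15.8 kcal/mol, from start to end of the path, with the products together as one complex. The start is one located arrangement of the partners, in one conformer, which need not be the lowest.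

Next we draw the transition state, taking the new links to oxygen. The ester link appears with O6-C7 measuring 1.94 Å at the saddle point and O6-C7 at 1.35 Å in the path's last minimum. The link from the proton to the isobutyrate oxygen appears with H6-O5 at 1.17 Å at the transition state and H6-O5 at 0.98 Å at the end of the path.

We also want a second measure of these bonds. GFN2-xTB provided the Wiberg bond orders. For the bonds that form, we note a bond order of 0.34 for O6-C7 at the saddle and a bond order of 0.47 for H6-O5. For the bonds that break, we note a bond order of 0.83 for C7-N4 and a bond order of 0.35 for O6-H6. Inside the isobutyrate we find a bond order of 1.31 for C2-O5.

We turn to the lengths of the bonds that break, beginning with the carbon-nitrogen bond. Here the computation yields C7-N4 at 1.47 Å at the reactant end of the path and C7-N4 at 1.53 Å at the saddle point. The forecast of 1.85 Å for C7-N4 came out 0.32 Å too long.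

The final item is the oxygen-hydrogen bond of the substrate. The computed structure has O6-H6 of length 1.02 Å at the reactant end and O6-H6 at 1.24 Å at the transition state. The forecast of 1.25 Å for O6-H6 came out 0.01 Å too long. Electronic energies hold no zero-point energy, while a hydrogen moves in this step. A hydrogen bond that is not drawn joins a hydroxyl hydrogen that stays on its atom to a carbonyl oxygen at all three points. At the end of this path the pyridine has left the carbon; a shallow tetrahedral adduct on the way is not ruled out at the reference level.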